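Start with the groups on and next to the reacting atoms, and read them off the drawing: `CC(C)(C)O[C:9](=[CH2:2])[CH2:4][O:8][S@:5](C)=O>>CC(C)(C)O[C:9]([CH2:2][S@@:5](C)(=O)=[O:8])=[CH2:4]`. The step drawn here, read from left to right, is a [2,3] rearrangement of an allyl sulfinate to an allyl sulfone. What do you find in the reactant? C9 bears a tert-butoxy group and stands between two methylene carbons: C2, joined to it by the double bond, and C4, joined to it by a single bond. C4 carries O8, and O8 links it to S5. What sits on S5? A methyl group and an oxo oxygen. And the product? It is the sulfone, with C2 bonded to S5, and with O8 as the second oxo oxygen there. Which bonds change, then? C2-S5 forms and C4-O8 breaks. C9-C4 rises to a double bond, and C2-C9 drops to a single bond. O8-S5 rises to a double bond. How many atoms take part at the saddle point? There the reacting atoms C2, C9, C4, O8 and S5 form a ring of five atoms. Every barrier here is an electronic energy at B3LYP-D3(BJ)/def2-SVP; every barrier is taken from the reactant at its lowest located minimum; no structure was relaxed in a solvent model: each such model acts on the gas-phase geometries as they are. In the gas phase this step's barrier is 42.4 kcal/mol; in a conductor-like polarizable continuum model of acetonitrile it is 38.4 kcal/mol; the shift with the change of medium is -4.0 kcal/mol. Among the steps counted for the class, 96 in all, the same change of medium shifts the barrier by -3.2 kcal/mol in the median, and by -4.4 kcal/mol to -2.5 kcal/mol in eight of ten; this step, itself counted, lies within that span. As for a further step of this class, the class's rule gives that step's barrier in the conductor-like model of acetonitrile as the one in the gas phase less 3.2 kcal/mol; the margin that goes with the estimate is 1.2 kcal/mol (so far does the span reach from its median); what the margin covers is the shift's spread among the counted steps, not a model's error. This step's barrier by the rule is 42.4 kcal/mol less 3.2 kcal/mol, which is 39.2 kcal/mol, and the calculation in the conductor-like model of acetonitrile has 38.4 kcal/mol; the gap, 0.8 kcal/mol, lies inside the margin; the barrier in the gas phase, left as it is, lies 4.0 kcal/mol from the value computed in the conductor-like model of acetonitrile.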